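`C[N:9](C)Cc1ccc(Br)cc1.C#C[CH2:6][Br:4]`

The amine nitrogen N9 carries two methyl groups and a benzyl group, and the ring of that benzyl group bears a bromine para to the benzylic carbon. C6 is a methylene carbon with Br4 on one side and a carbon-carbon triple bond on the other. The reaction as drawn is `C[N:9](C)Cc1ccc(Br)cc1.C#C[CH2:6][Br:4]>>C#C[CH2:6][N+:9](C)(C)Cc1ccc(Br)cc1.[Br-:4]`. N9-C6 forms and C6-Br4 breaks, so the neutral amine ends as a quaternary ammonium cation, with Br4 set free as bromide. As drawn, from left to right, this step is a Menshutkin reaction (an amine with an alkyl halide).

From these structures the forecaster reasoned that N9 would be a good nucleophile and that bromide would be an excellent leaving group. The forecaster expected the triple bond next to C6 to ease the displacement. It reasoned that ions would arise from neutral partners, so the transition state should already carry charge separation that the polar medium would stabilise. The forecaster expected the breaking of C6-Br4 against a partly formed N9-C6 to be the costly part of the climb. It concluded that the barrier would come from the balance of these effects. The forecaster reasoned that C6-Br4 would lengthen first while N9-C6 would still be long. It judged that the transition state would be central. The path should run in one stage through a single transition state, with no intermediate.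

What follows is electronic energy at B3LYP-D3(BJ)/ma-def2-SVP (with p functions on hydrogen) in a conductor-like polarizable continuum model of acetonitrile wherever nothing else is named, with each barrier counted from the complex of the two partners; the geometries were optimised in that medium too. Charges are IAO charges and bond orders are Wiberg bond orders in the IAO basis. The atoms to watch on the path are N9, C6 and Br4. 24% into the stretch of the path in which the bonds change, the electronic energy at B3LYP-D3(BJ)/ma-def2-SVP (with p functions on hydrogen) in a conductor-like polarizable continuum model of acetonitrile stands at 5.4 kcal/mol above the complex of the two partners; N9-C6 is 2.48 Å long (bond order 0.15), C6-Br4 is 2.29 Å long (0.66).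

Where does the transition state lie? The transition state lies at 37% of the stretch of the path in which the bonds change. The calculation puts the climb to that point at a 6.4 kcal/mol barrier in electronic energy above the complex of the two partners at B3LYP-D3(BJ)/ma-def2-SVP (with p functions on hydrogen) in a conductor-like polarizable continuum model of acetonitrile. Beside it stands a 13.6 kcal/mol barrier in electronic energy above the complex of the two partners at ωB97M-V/def2-TZVP//B3LYP-D3(BJ)/ma-def2-SVP (with p functions on hydrogen) in a conductor-like polarizable continuum model of acetonitrile. On the height of the barrier: the blind forecast of 20.0 kcal/mol for the barrier in electronic energy above the complex of the two partners at B3LYP-D3(BJ)/ma-def2-SVP (with p functions on hydrogen) in a conductor-like polarizable continuum model of acetonitrile lies 13.6 kcal/mol over the calculated value. As for the place of the saddle point, the blind forecast that the transition state would be central does not hold: judged by how far the bond changes have come, the transition state is early. The forecast that C6-Br4 would change before N9-C6 along the path has the numbers leaning in its favour: they put C6-Br4 ahead in bond order early on the path, though not by enough on every measure for a firm call. Concerning the course of the path, the forecast that the path would run in one stage holds: along the path the bonds change in one stage.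

Then attention returns to N9-C6 and C6-Br4. 99% into the stretch of the path in which the bonds change, the electronic energy at B3LYP-D3(BJ)/ma-def2-SVP (with p functions on hydrogen) in a conductor-like polarizable continuum model of acetonitrile stands at 17.5 kcal/mol below the complex of the two partners; N9-C6 is 1.63 Å long (bond order 0.84), C6-Br4 is 3.00 Å long (0.04). The point at 99% of that stretch is not the path's end: its energy stands 9.5 kcal/mol above the minimum at the product end of the path. The calculation gives a -27.0 kcal/mol reaction energy in electronic energy between the minima at the two ends of the path at B3LYP-D3(BJ)/ma-def2-SVP (with p functions on hydrogen) in a conductor-like polarizable continuum model of acetonitrile.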